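`C[CH:9]=[N+:7]=[N-:3].CN(c1ccccc1)[C:6]#[N:1]`

A methyl group on C9 and an amino nitrogen on C6 are the substituents that stand next to the reacting atoms in `C[CH:9]=[N+:7]=[N-:3].CN(c1ccccc1)[C:6]#[N:1]>>CN(c1ccccc1)[C:6]1=[N:1][N:3]=[N:7][C@H:9]1C`. As drawn, from left to right, this step is a 1,3-dipolar cycloaddition of a diazo compound to a nitrile. The diazo compound `C[CH:9]=[N+:7]=[N-:3]` holds the three-atom chain C9, N7, N3, with a formal positive charge on N7 and a formal negative charge on N3. C9 bears the methyl group and one hydrogen, and a double bond joins it to N7 as drawn. A second double bond joins N7 to N3. Neither of these two nitrogens bears a hydrogen or any group. The nitrile `CN(c1ccccc1)[C:6]#[N:1]` has a triple bond between C6 and N1. N1 is the terminal atom of the cyano group. The other neighbour of C6 is the amino nitrogen, which carries a methyl group and a phenyl ring, and no bond of that nitrogen is among those that change. Two bonds form in this step: C9-C6, between the carbon end of the diazo compound and the nitrile carbon, and N3-N1, between the terminal nitrogen of the diazo compound and the nitrile nitrogen. C9-N7 drops to a single bond. C6-N1 drops to a double bond. New in the product `CN(c1ccccc1)[C:6]1=[N:1][N:3]=[N:7][C@H:9]1C` is a five-membered ring of C6, N1, N3, N7 and C9, and the drawn structure carries no formal charges. C9 is now a stereocentre that bears its methyl group and hydrogen, and C6 bears the amino group outside the ring. On geometries from B3LYP-D3(BJ)/def2-SVP throughout: electronic energies in the gas phase, with barriers from the separated molecules. The barrier of this step: 21.9 kcal/mol at M06-2X/def2-TZVP; 19.4 kcal/mol at ωB97M-V/def2-TZVP; the move, -2.5 kcal/mol. That move has a median of -1.7 kcal/mol in its class (44 steps computed alike) and runs from -2.8 kcal/mol to -1.0 kcal/mol in eight of ten: this step lies inside that span. For a next step of this class computed alike: add the class's median to the barrier at M06-2X/def2-TZVP and allow for 1.1 kcal/mol: in eight of ten or more of these steps the sum lay that near the barrier at ωB97M-V/def2-TZVP. On this step itself 21.9 kcal/mol with the median added gives 20.2 kcal/mol, 0.8 kcal/mol from the 19.4 kcal/mol at ωB97M-V/def2-TZVP: within that allowance; with nothing added the two barriers lie 2.5 kcal/mol apart; this step is itself among the 44 steps counted.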